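`O=[N+]([O-])c1ccc(-c2cccc(-[c:4]3[o:2][c:7](=O)[s:5][n:8]3)c2)cc1`

Note to self: read the drawing before anything else. C4 carries a benzene ring, C7 carries a carbonyl oxygen outside the ring, and the step as drawn is `O=[N+]([O-])c1ccc(-c2cccc(-[c:4]3[o:2][c:7](=O)[s:5][n:8]3)c2)cc1>>O=[C:7]=[O:2].O=[N+]([O-])c1ccc(-c2cccc([C:4]#[N+:8][S-:5])c2)cc1`. As drawn, from left to right, this step is a loss of carbon dioxide from a 1,3,4-oxathiazol-2-one to a nitrile sulfide.

The heterocycle is a five-membered ring. Going round it from the carbon with the aryl group, the atoms run C4, O2, C7, S5, N8 and back to C4. Within the ring, C4 is bonded to O2 and N8, and C7 stands between O2 and S5. O2, S5 and N8 carry no substituent. The central benzene ring holds the heterocycle and a second benzene ring meta to each other. That outer ring has a nitro group para to the bond joining the two benzene rings. The nitro group carries the only formal charges in the reactant as drawn.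

Two ring bonds break: C4-O2 and S5-C7. C4, N8 and S5 end up in one product, C7 and O2 in the other. C7 leaves as carbon dioxide, with a double bond to O2 and a double bond to its carbonyl oxygen. In the other product, C4 keeps its aryl group and bears a triple bond to N8. N8 has a formal plus charge, and S5 is now a terminal atom on N8 with a formal minus charge. The nitrogen-sulfur bond of the ring stays, and the two benzene rings and the nitro group are untouched as drawn.

Gas phase, electronic energies, barriers from the reactant at its lowest located minimum; the geometries come from B3LYP-D3(BJ)/def2-SVP. This step's barrier reads 40.9 kcal/mol at M06-2X/def2-TZVP and 42.0 kcal/mol at ωB97M-V/def2-TZVP, a move by +1.1 kcal/mol. The class's own record, 170 steps computed alike: a median move of +1.1 kcal/mol, eight of ten from +0.7 kcal/mol to +1.2 kcal/mol: this step lies inside that span. For a next step of this class computed alike: add the class's median to the barrier at M06-2X/def2-TZVP and allow for 0.4 kcal/mol: in eight of ten or more of these steps the sum lay that near the barrier at ωB97M-V/def2-TZVP. On this step itself 40.9 kcal/mol with the median added gives 42.0 kcal/mol, 0.0 kcal/mol from the 42.0 kcal/mol at ωB97M-V/def2-TZVP: within that allowance; without the median added the miss is 1.1 kcal/mol; this step is one of the 170 steps counted.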